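`C=C[C:3]#[N+:7][O-:6].C1CC[C:1](=[S:4])CC1`

Five atoms make up the ring in which the bonds change: C3, N7 and O6 of one molecule, C1 and S4 of the other, as drawn in `C=C[C:3]#[N+:7][O-:6].C1CC[C:1](=[S:4])CC1>>C=C[C:3]1=[N:7][O:6][C:1]2(CCCCC2)[S:4]1`. One partner is a nitrile oxide. Its chain runs from O6, with a formal negative charge, to N7, with a formal positive charge, and on to C3, which is triply bonded to N7. C3 carries a vinyl group, the only substituent on this chain. The other partner is cyclohexanethione. C1 is a member of a six-membered ring of carbons and is double-bonded to S4, and its two neighbours in that ring are methylene groups. In one drawn step, C3-S4 forms at one end of the nitrile oxide and O6-C1 forms at the other, while C3-N7 drops to a double bond and S4-C1 drops to a single bond. What is new in the product is a five-membered ring, in which N7 and O6 carry no formal charge and C1 bears both O6 and S4 beside its two methylene neighbours.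

Of this reaction's class 34 reactions are computed by us and summarised on a card (the numbers of one class's reactions, counted together); each is, as drawn, a 1,3-dipolar cycloaddition of a nitrile oxide to a thiocarbonyl group; these reactions all pair a nitrile oxide with a thioaldehyde whose thioformyl group stands on a saturated carbon or an aromatic ring, or a thioketone; in all they have 11 to 21 non-hydrogen atoms. All energies here are electronic, at ωB97M-V/def2-TZVP//B3LYP-D3(BJ)/def2-SVP in the gas phase, and a barrier is measured from the separated molecules. On the card the middle eight tenths of the barriers run from 1.7 kcal/mol to 5.5 kcal/mol, around a median of 3.5 kcal/mol. With each member left out in turn, the median of the others misses its barrier by 1.2 kcal/mol on the mean and comes within two kcal/mol for 79% of them. The card's estimate for this reaction, made without it, comes to 3.6 kcal/mol. Computed for this reaction itself, the barrier is 3.5 kcal/mol. Among the card's barriers this one lies inside the span that holds eight of ten. The estimate is 0.1 kcal/mol too high; this miss is smaller than the card's mean error, 1.2 kcal/mol. At the saddle point, the card has C3-S4 between 2.35 Å and 2.49 Å in eight of ten reactions and estimates 2.43 Å; calculated: 2.49 Å; the card has O6-C1 between 2.34 Å and 2.57 Å in eight of ten reactions and estimates 2.49 Å; calculated: 2.31 Å.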